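A: Look at what sits on the reacting atoms in `CC(C)[C:1]([O:5][CH2:3][CH:2]=[CH2:4])=[CH2:9]>>CC(C)[C:1](=[O:5])[CH2:9][CH2:4][CH:2]=[CH2:3]`. C1 carries an isopropyl group, the oxygen O5 and a double bond to the terminal methylene C9.

B: And beyond the oxygen?

A: O5 is bonded to the methylene C3, and C3 to C2. C2 bears one hydrogen and a double bond to the terminal methylene C4. That makes an allyl group on one side of the oxygen and a substituted vinyl group on the other.

B: So the molecule is an ether with an alkene on each arm. Walk along the chain from one terminal methylene to the other.

A: C9, C1, O5, C3, C2, C4. That is six atoms in a row, and the isopropyl group is the only branch on them. The two ends, C9 and C4, are both unsubstituted methylenes.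

B: What does the product demand of that chain?

A: In `[CH2:3]=[CH:2][CH2:4][CH2:9][C:1](=[O:5])C(C)C` C9 and C4 are bonded to each other, so C9-C4 forms. O5 has no bond to C3 there, so O5-C3 breaks.

B: One bond made and one lost. What happens to the double bonds?

A: Each moves one position along the chain. C1-O5 rises to a double bond. C1 is then a ketone carbon that still bears the isopropyl group. C9-C1 drops to a single bond. At the allyl end, C3-C2 rises to a double bond and C2-C4 drops to a single bond. C3 is the terminal methylene of the product.

B: And how do those atoms stand at the saddle point?

A: At the saddle point the reacting atoms form a ring of six atoms, a chair. The ring holds C9, C1, O5, C3, C2 and C4.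

B: How high is the barrier for this step?

A: Each number in a solvent rests on single points at the gas-phase geometries, in electronic energy at B3LYP-D3(BJ)/def2-SVP, and is set against the gas phase; the barrier is counted from the minimum at the reactant end of the path; up to 0.5 kcal/mol counts as about the same. The calculation gives the step a barrier of 27.6 kcal/mol in the gas phase.

B: For acetonitrile, the conductor-like model lowers the barrier by 1.2 kcal/mol; SMD lowers it by 1.0 kcal/mol.

A: For toluene, the conductor-like model lowers the barrier by 0.6 kcal/mol; SMD lowers it by 0.6 kcal/mol.

B: Of the two solvents in the conductor-like model, acetonitrile gives the lower barrier, by 0.6 kcal/mol.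

A: Charges are IAO charges.

B: The labelled atoms are the two methylene ends C9 and C4, the methylene C3 on the oxygen, the carbon C2 between C3 and C4, the oxygen O5, and C1 with its isopropyl group; at them C9-C4 forms, O5-C3 breaks, C1-O5 and C3-C2 each rise to a double bond, and C9-C1 and C2-C4 each drop to a single bond.

A: Signs aside, the labelled atoms bear about as much charge at the transition state as at the reactant end of the path. In every 100 steps computed alike whose labelled atoms bear about as much charge, signs aside, at the transition state, acetonitrile in the conductor-like model lowers the barrier in 51, raises it in 16 and leaves it about the same in 33: this step belongs to the 51 with the lower barrier; in SMD acetonitrile lowers this step's barrier.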